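In `COC(=O)[C:4]1=[C:5](C(F)(F)F)[C@:3]2(F)[C:2](=O)[O:1][C@H:10]1[CH:8]=[CH:7]2`, fluorine sits on C3, a trifluoromethyl group on the neighbouring C5, and a methyl ester group on C4, while C10 carries one hydrogen. The product side holds `O=[C:2]=[O:1]` and `COC(=O)[c:4]1[cH:10][cH:8][cH:7][c:3](F)[c:5]1C(F)(F)F`. The step drawn here, read from left to right, is a retro-Diels-Alder loss of carbon dioxide from the bicyclic adduct of a 2-pyrone and an alkyne. The reactant is a bicycle with C3 and C10 as its bridgehead atoms. One bridge is the lactone unit, in which C2 carries a carbonyl oxygen and is bonded to C3, and O1 is bonded to C10. A second bridge is the double bond C7-C8, each of whose carbons carries one hydrogen. The third bridge is the double bond C5-C4, which bears the trifluoromethyl and ester groups. One product is carbon dioxide, made up of C2, O1 and the carbonyl oxygen of C2. The other is a methyl benzoate whose ring atoms run C4, C10, C8, C7, C3, C5. Two bonds break, C3-C2 and C10-O1, and no pair of atoms that was unconnected in the reactant is bonded on the product side. O1-C2 rises to a double bond. C3-C7, C3-C5, C8-C10 and C10-C4, drawn single in the reactant, gain double-bond character as bonds of the benzene ring. C7-C8 and C5-C4 are likewise bonds of that ring in the product. C3 keeps its fluorine and now stands in the ring between C7 and C5, and C10 keeps its hydrogen as a ring carbon between C4 and C8. Only the level of the energy changes: the geometries are those of B3LYP-D3(BJ)/def2-SVP; electronic energies in the gas phase are used throughout; reaction energies are differences between the separate, relaxed molecules of the two sides. This step's reaction energy reads -50.9 kcal/mol at B3LYP-D3(BJ)/def2-SVP and -55.9 kcal/mol at B3LYP-D3(BJ)/def2-TZVP; the shift is -5.0 kcal/mol. For this class (367 counted steps), the median shift is -5.2 kcal/mol, with eight of ten between -6.1 kcal/mol and -4.8 kcal/mol; this step, one of those counted, lies inside that span. As to a further step of the class, the estimate of the reaction energy at B3LYP-D3(BJ)/def2-TZVP is the value at B3LYP-D3(BJ)/def2-SVP less 5.2 kcal/mol, usually to within 0.9 kcal/mol, that span's farthest reach from its median; that margin is on the change of level alone. Worked on this step, -50.9 kcal/mol less 5.2 kcal/mol makes -56.1 kcal/mol, against -55.9 kcal/mol at B3LYP-D3(BJ)/def2-TZVP, 0.2 kcal/mol away, inside the margin.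

How often such an estimate holds was counted on some computed cases of the class; for further cases it may hold less often.

With the geometries unchanged, a better level, ωB97M-V/def2-TZVP, gives this step a reaction energy of -47.3 kcal/mol.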